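Start with what sits around the reacting atoms in this reaction: `COc1cccc([C:9](=[O:3])[CH2:6][B:2](C)C)c1>>COc1cccc([C:9]([O:3][B:2](C)C)=[CH2:6])c1`. The step drawn here, read from left to right, is a 1,3-shift of boron from carbon to oxygen in an alpha-boryl ketone.

What do you find at C9? It is the carbonyl carbon of a ketone, doubly bonded to O3 and singly bonded to two carbons: C6 and a carbon of a benzene ring. What does that ring carry? The ring has six carbons: one bears the ketone group, one bears a methoxy group, and the other four bear hydrogen. The two substituted positions are meta to each other, with one ring carbon between them.

Now look at the other side of the ketone. C6 is a methylene group, with two hydrogens, a bond to C9 and a bond to B2. And what does B2 bear? Two methyl groups and C6, three carbons in all. O3 is bonded to C9 alone, so B2 and O3 share no bond in the reactant. Read along the chain and you meet O3, C9, C6 and B2, in that order. No atom on either side of the reaction carries a formal charge, and the two molecules are isomers.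

Which bonds must change? B2-O3 forms. B2-C6 breaks. Between those two, along the chain, C6-C9 rises to a double bond and C9-O3 drops to a single bond. The benzene ring, the methoxy group and the two methyl groups on B2 stand unchanged on both sides.

What is new in the product? C6 is now a methylene end, doubly bonded to C9, and O3 links C9 to B2.

Counted from the reactant at its lowest located minimum; in this class one molecule passes through the saddle point; all at B3LYP-D3(BJ)/def2-SVP in the gas phase, the geometries and harmonic frequencies too. Zero-point energy is what a molecule's vibrations keep at absolute zero; a barrier takes in its change from starting point to saddle point. A correction of -0.1 kcal/mol leads from 10.0 kcal/mol in electronic energy to 9.9 kcal/mol with zero-point energy. Four in five of 59 counted reactions of the class show a correction from -2.0 kcal/mol to -0.1 kcal/mol, median -0.8 kcal/mol. A margin of 1.2 kcal/mol around the electronic barrier less 0.8 kcal/mol took in at least four in five of these reactions: keep it for a further reaction. What the median correction gives here, 9.2 kcal/mol, misses the computed 9.9 kcal/mol by 0.7 kcal/mol: inside the margin.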